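`[H]/[N:1]=[C:2](\OC=O)[C:5]#N`

Let us start with the small ring on the board, the three atoms N1, C2 and C5. In the reactant `[H]/[N:1]=[C:2](\OC=O)[C:5]#N` only two of its sides are bonds. N1 is doubly bonded to C2 and carries a hydrogen. C2 holds the cyano carbon C5 and, through oxygen, the formyloxy group. There is no bond between N1 and C5. In the product `N#[C:5][NH:1][C-:2]=[O+]C=O` the cyano group sits on nitrogen. So N1-C5 forms and C2-C5 breaks, and the cyano group walks from carbon to its neighbour across the triangle. As drawn, N1-C2 drops to a single bond, C2 ends with a formal negative charge and a double bond to the positively charged oxygen, and N1 keeps its hydrogen.

What do we want to know? Where do the atoms of the triangle stand at the two ends of the region in which the bonds change, and what is the energy there? How high is the top? And do the two bonds to C5 change together or one after the other?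

We need conventions on the board. For the energies, the level is B3LYP-D3(BJ)/def2-SVP in the gas phase and the energies are given in electronic energy, unless something else is named; a barrier is counted from the minimum at the reactant end of the path. For the bonding, bond orders are Wiberg bond orders in the IAO basis and charges are IAO charges.

Now we walk from the reactant end. The thing to watch is C5 and its two distances, one to the carbon that holds it and one to the nitrogen that will take it. In the calculation, 4% into the stretch of the path in which the bonds change, the electronic energy at B3LYP-D3(BJ)/def2-SVP in the gas phase stands at 51.3 kcal/mol above the minimum at the reactant end of the path; N1-C5 is 1.86 Å long (bond order 0.17), C2-C5 is 1.46 Å long (1.02).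

From here we keep our eyes on the same two sides of the triangle and ask how high the path goes. The computed profile tops out with a 74.6 kcal/mol barrier in electronic energy above the minimum at the reactant end of the path at B3LYP-D3(BJ)/def2-SVP in the gas phase. A single-point energy on the same geometries yields a 76.9 kcal/mol barrier in electronic energy above the minimum at the reactant end of the path at ωB97M-V/def2-TZVP//B3LYP-D3(BJ)/def2-SVP in the gas phase.

Next we go over the top and on to the product end of the region. What is left between C5 and the carbon it came from, and what does the link to nitrogen look like? At that end, 99% into the stretch of the path in which the bonds change, the electronic energy at B3LYP-D3(BJ)/def2-SVP in the gas phase stands at 56.6 kcal/mol above the minimum at the reactant end of the path; N1-C5 is 1.37 Å long (bond order 1.09), C2-C5 is 2.08 Å long (0.08).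

That leaves the question of sequence for the two bonds to the migrating carbon. Is it a handover in which both move as one, or does one of them go while the other waits? On the sequence, along the path N1-C5 changes before C2-C5.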